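I start from the reaction as drawn: `C[N+:7](C)([O-:6])[CH2:4]/[CH:5]=[CH:2]/c1ccc(F)cc1>>C[N:7](C)[O:6][C@H:2](c1ccc(F)cc1)[CH:5]=[CH2:4]`. N7 carries two methyl groups, O6 and the methylene carbon C4. It bears the positive formal charge, and O6 bears the negative one. C4 is bonded to C5, C5 is double-bonded to C2, and C2 carries the fluorophenyl ring. On the right, O6 is bonded to C2 and still to N7, C5 and C4 make the terminal double bond, and both formal charges are gone.

I do the bookkeeping now. The new bond C2-O6 forms. C4-N7 breaks. C5-C4 rises to a double bond. C2-C5 drops to a single bond.

The step drawn here, read from left to right, is a [2,3]-Meisenheimer rearrangement of an allylic amine oxide.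

The saddle point and the minima on both sides were optimised at B3LYP-D3(BJ)/def2-SVP. Every other level I use is a single point on those geometries. How high is the barrier? What does the reaction energy come to? And how far do these numbers differ from level to level? I settle the convention before I write any energy: the level is B3LYP-D3(BJ)/def2-SVP in the gas phase and the energies are given in electronic energy, unless something else is named; a barrier is counted from the reactant at its lowest located minimum.

I begin at the geometry's own level. The step has a barrier of 9.4 kcal/mol in electronic energy above the reactant at its lowest located minimum at B3LYP-D3(BJ)/def2-SVP in the gas phase. For the two sides I write down a reaction energy in electronic energy between the separate, relaxed molecules of the two sides at B3LYP-D3(BJ)/def2-SVP in the gas phase that comes to -12.4 kcal/mol.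

That is my reference. Every shift I note is counted against it.

The next two levels share one name before the slash and differ behind it. I take the first of them. The calculation places the step at a barrier of 10.2 kcal/mol in electronic energy above the reactant at its lowest located minimum at B3LYP/def2-SVP//B3LYP-D3(BJ)/def2-SVP in the gas phase. The two sides stand at a reaction energy in electronic energy between the separate, relaxed molecules of the two sides at B3LYP/def2-SVP//B3LYP-D3(BJ)/def2-SVP in the gas phase that comes to -13.5 kcal/mol. What is the shift? In electronic energy in the gas phase, the change from B3LYP-D3(BJ)/def2-SVP to B3LYP/def2-SVP//B3LYP-D3(BJ)/def2-SVP moves the barrier, counted from the reactant at its lowest located minimum, by 0.8 kcal/mol, which counts as about the same.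

I change the basis set now. This step has a barrier of 12.2 kcal/mol in electronic energy above the reactant at its lowest located minimum at B3LYP/6-31G(d)//B3LYP-D3(BJ)/def2-SVP in the gas phase. I note a reaction energy in electronic energy between the separate, relaxed molecules of the two sides at B3LYP/6-31G(d)//B3LYP-D3(BJ)/def2-SVP in the gas phase that comes to -12.3 kcal/mol. And the shift? In electronic energy in the gas phase, the change from B3LYP-D3(BJ)/def2-SVP to B3LYP/6-31G(d)//B3LYP-D3(BJ)/def2-SVP raises the barrier, counted from the reactant at its lowest located minimum, by 2.8 kcal/mol.

Another pair of that kind comes next, under a new name. I take the one with the plus sign in its basis set. Here the step has a barrier of 21.8 kcal/mol in electronic energy above the reactant at its lowest located minimum at M06-2X/6-311+G(d,p)//B3LYP-D3(BJ)/def2-SVP in the gas phase. The two sides stand at a reaction energy in electronic energy between the separate, relaxed molecules of the two sides at M06-2X/6-311+G(d,p)//B3LYP-D3(BJ)/def2-SVP in the gas phase that comes to -10.0 kcal/mol. I want the shift again. In electronic energy in the gas phase, the change from B3LYP-D3(BJ)/def2-SVP to M06-2X/6-311+G(d,p)//B3LYP-D3(BJ)/def2-SVP raises the barrier, counted from the reactant at its lowest located minimum, by 12.4 kcal/mol.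

Its partner is next. I write down a barrier of 22.3 kcal/mol in electronic energy above the reactant at its lowest located minimum at M06-2X/def2-TZVP//B3LYP-D3(BJ)/def2-SVP in the gas phase. The two sides come with a reaction energy in electronic energy between the separate, relaxed molecules of the two sides at M06-2X/def2-TZVP//B3LYP-D3(BJ)/def2-SVP in the gas phase that comes to -9.5 kcal/mol. What is the shift this time? In electronic energy in the gas phase, the change from B3LYP-D3(BJ)/def2-SVP to M06-2X/def2-TZVP//B3LYP-D3(BJ)/def2-SVP raises the barrier, counted from the reactant at its lowest located minimum, by 12.9 kcal/mol.

One level remains, and I treat it the same way. The calculation assigns the step a barrier of 16.2 kcal/mol in electronic energy above the reactant at its lowest located minimum at ωB97X-D/def2-SVP//B3LYP-D3(BJ)/def2-SVP in the gas phase. For the two sides I note a reaction energy in electronic energy between the separate, relaxed molecules of the two sides at ωB97X-D/def2-SVP//B3LYP-D3(BJ)/def2-SVP in the gas phase that comes to -14.1 kcal/mol. The last shift closes my list. In electronic energy in the gas phase, the change from B3LYP-D3(BJ)/def2-SVP to ωB97X-D/def2-SVP//B3LYP-D3(BJ)/def2-SVP raises the barrier, counted from the reactant at its lowest located minimum, by 6.8 kcal/mol.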